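`[Pd+:2]([c:5]1cnc(nc1)-n1nc(c(Cc2ccccc2)c1C)OCC)(<-[P:6](C)(C)C)<-[OH:1][B-:3](O)([c:4]1cccs1)O`

Next to the metal sit a pyrimidine ring held through C5, a phosphine held through P6, and the hydroxyl oxygen O1 of a boronate. That pyrimidine carries a pyrazole ring at its far end, and the pyrazole bears a benzyl group, a methyl group and an ethoxy group. On the boron B3 we find O1, two further hydroxyl groups, and a thiophene ring attached through C4. You asked me which group moves in this step, and the drawing answers you:

`[Pd+:2]([c:5]1cnc(nc1)-n1nc(c(Cc2ccccc2)c1C)OCC)(<-[P:6](C)(C)C)<-[OH:1][B-:3](O)([c:4]1cccs1)O>>[Pd:2]([c:5]1cnc(nc1)-n1nc(c(Cc2ccccc2)c1C)OCC)(<-[P:6](C)(C)C)([c:4]1cccs1)<-[OH:1][B:3](O)O`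

The step is the transmetalation of an aryl boronate to palladium. The traveller is the thiophene ring, and the pyrimidine stays on the metal. The bond Pd2-C4 is completed, and C4-B3 is lost. The phosphine is trimethylphosphine, bound through P6. The oxygen O1 stays attached to both palladium and boron from the outset to the finish. A neural network potential named OrbMol v2 gave energies and coordinates.

The drawing leaves several questions open. How far has C4 already come toward the metal before the step begins? How far has it left boron at the top? How do the groups on palladium arrange themselves there? What does the passage cost?

Start with the approach. C4 already touches Pd2 at the start, though the drawing shows no bond between the two. Pd2-C4 moves from 2.34 Å at the outset to 2.11 Å at the top and to 2.04 Å at the finish.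

Now turn to the boron side. C4-B3 is 1.66 Å at the outset and 2.06 Å at the top. The sum of the three oxygen-boron-oxygen angles at B3 reads 346° at the top, against 330° at the outset and 360° at the finish.

Next, read the metal's other contacts. Pd2-C5 is 1.98 Å at all three points. Pd2-O1 runs from 2.12 Å at the outset to 2.16 Å at the top. At the top Pd2-P6 measures 2.28 Å; it is 2.22 Å at the outset and 2.34 Å at the finish.

Then comes the arrangement around the metal. At the top the four atoms on Pd2 pair off, C4 across from P6 and O1 across from C5. The angle C5-Pd2-C4 goes from 106° through 92° at the top to 85°.

Keep in mind what stands behind these figures. The potential approximates ωB97M-V in def2-TZVPD. That leaves the cost, our last question. Barriers start from the first minimum, in gas-phase electronic energy. The thiophene ring crosses a 10.8 kcal/mol barrier. A single starting conformer lies behind the barrier. The end lies 5.3 kcal/mol below the start. The same top sets 16.1 kcal/mol for the reverse step. The earlier and later steps of the cycle were not calculated.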